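A: On seeing `C/[C:5]([CH:2]=[C:6](O)O)=[CH:3]\N` and `C[C:5]1=[CH:2][C:6](O)(O)[CH:3]1N`, the forecaster thought at once of a four-electron ring closure. The two ends of the four-carbon chain, C6 and C3, join, so a ring of four atoms results.

B: Read me the drawn changes.

A: The bond C6-C3 forms. C6-C2 drops to a single bond, C5-C2 rises to a double bond, and C5-C3 drops to a single bond. C6 bears two hydroxyl groups, C3 bears the amino group, and C5 keeps its methyl group.

B: What did the forecaster make of those groups?

A: The forecaster reasoned that the lone pairs on oxygen and nitrogen are delocalised into the chain of the open form. It reasoned that this delocalisation would be lost once C6 and C3 become saturated ring carbons. The closure should therefore cost energy, in the forecaster's view.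

B: And the consequence for the saddle point?

A: The forecaster argued that such a costly closure would push the transition state toward the product side. The new bond was expected to be somewhat shorter there than in the unsubstituted case. The forecaster also reasoned that the end carbons would have to twist and pyramidalise before any new bond pays back. The barrier should be high, since the forecaster assumed that it includes the cost of the reaction itself.

B: Then the geometry. How close are the two ends at the saddle point?

A: The calculation finds the path runs in one stage, and the saddle point has a single imaginary frequency of 472i cm-1. It gives C6-C3 at 2.15 Å at the transition state, against C6-C3 at 1.59 Å at the product end of the path. On that distance, the blind forecast of 2.12 Å for C6-C3 at the transition state was 0.03 Å too short, which counts as a hit.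

B: How far have the bonds come? Say what you count by.

A: In what comes next, by bond order is meant the Wiberg bond order in the IAO basis, by charge the IAO charge, at B3LYP-D3(BJ)/def2-SVP. The calculation gives a C6-C3 bond order of 0.43 at the transition state, and C6-C3 has covered 46% of the way to its product bond order. Around the ring it gives a C6-C2 bond order of 1.23, a C5-C2 bond order of 1.53 and a C5-C3 bond order of 1.25.

B: Where on the path does that put the saddle point?

A: On the position, the blind forecast that the transition state would be late does not hold: the transition state is central.

B: Now the energies. Under which convention?

A: For these, energies are given in electronic energy at M06-2X/def2-TZVP//B3LYP-D3(BJ)/def2-SVP in the gas phase, unless something else is named, and a barrier is counted from the minimum at the reactant end of the path. For the closure as a whole the calculation gives a reaction energy in electronic energy between the minima at the two ends of the path at M06-2X/def2-TZVP//B3LYP-D3(BJ)/def2-SVP in the gas phase that comes to 11.8 kcal/mol.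

B: And the climb?

A: The calculation gives a barrier of 42.3 kcal/mol in electronic energy above the minimum at the reactant end of the path at M06-2X/def2-TZVP//B3LYP-D3(BJ)/def2-SVP in the gas phase. On the barrier, the blind forecast of 38.0 kcal/mol for the barrier in electronic energy above the minimum at the reactant end of the path at M06-2X/def2-TZVP//B3LYP-D3(BJ)/def2-SVP in the gas phase was 4.3 kcal/mol too low.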